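An isopropenyl group that walks. That, I gather, was what the forecaster thought on seeing `C=[C:8](C)[C:6](=[O:5])/[CH:7]=[N:9]/N` beside `C=[C:8](C)[N:9](N)[CH:7]=[C:6]=[O:5]`. I read the drawing myself before going on. C8 carries a methyl group and a terminal methylene. It sits on the carbonyl carbon C6. C6 is joined to C7, and C7 to N9, which bears an amino group. In the product C8 sits on N9. C6-C8 breaks. C8-N9 forms. C6, C7 and O5 are left as a ketene end.

Now the forecaster's argument. The forecaster pictured C8 bridging C6 and N9 in a four-membered cyclic arrangement. It reasoned that such a four-centre shift would be electronically disfavoured and costly. The forecaster thought the amino group on N9 and the alkenyl pi system of C8 might help the migration, but it judged that neither could compensate for the orbital mismatch. The forecaster also expected the ketene side to lie above the conjugated starting material. From all this it expected a high barrier. For the geometry, the forecaster expected both partial bonds to be long and fairly symmetric, with C6-C8 expected to be the more stretched of the two. The forecaster concluded that this near-balance should make the transition state central.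

I turn to the optimised saddle point, and I take geometry before energy. Four of the five labelled atoms make the ring there: C6, C7, N9 and C8. O5 stays outside it. The forming bond comes up as C8-N9 measuring 1.90 Å at the transition state. The forecast of 2.05 Å for C8-N9 came out 0.15 Å too long, which counts as a hit. For reference, the same bond ends as C8-N9 measuring 1.41 Å at the product end of the path.

Next the breaking bond. It starts as C6-C8 measuring 1.51 Å at the reactant end of the path. At the saddle point I find C6-C8 measuring 1.90 Å at the transition state. The forecast of 2.15 Å for C6-C8 came out 0.25 Å too long.

How far have the bonds come? One convention is needed: by bond order is meant the Wiberg bond order in the IAO basis, by charge the IAO charge, at B3LYP-D3(BJ)/def2-SVP. The calculation finds that C8-N9 has made 48% of its change in bond order at the transition state, and that C6-C8 has made 54% of its change in bond order. Averaged, the two forming and breaking bonds have made 51% of their change in bond order on average. The ketene end is changing too, with C6-C7 with a bond order of 1.48 and C7-N9 with a bond order of 1.11. On the place of the saddle point along the path, the blind forecast that the transition state would be central holds: this is a central transition state.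

I check the motion itself. The structure has a single imaginary frequency of 718i cm-1. Also, the path has a single stage.

Energy remains. Another convention: energies are given in electronic energy at ωB97M-V/def2-TZVP//B3LYP-D3(BJ)/def2-SVP in the gas phase, unless something else is named, and a barrier is counted from the minimum at the reactant end of the path. The two ends of the path are separated by a reaction energy of 20.8 kcal/mol in electronic energy between the minima at the two ends of the path at ωB97M-V/def2-TZVP//B3LYP-D3(BJ)/def2-SVP in the gas phase. The climb to the saddle point comes out as a barrier of 82.5 kcal/mol in electronic energy above the minimum at the reactant end of the path at ωB97M-V/def2-TZVP//B3LYP-D3(BJ)/def2-SVP in the gas phase. The blind forecast of 47.0 kcal/mol for the barrier in electronic energy above the minimum at the reactant end of the path at ωB97M-V/def2-TZVP//B3LYP-D3(BJ)/def2-SVP in the gas phase came out 35.5 kcal/mol too low.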